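The methylcarbamoyl member: `C[c:3]1[n:4][n:7][cH:8][n:9][n:1]1.CNC(=O)[CH:10]=[CH2:5]>>CNC(=O)[C@@H:10]1[C@@:3]2(C)[N:4]=[N:7][C@H:8]([N:9]=[N:1]2)[CH2:5]1`. The hydrogen member: `C[c:3]1[n:4][n:7][cH:8][n:9][n:1]1.[CH2:10]=[CH2:5]>>C[C@@:3]12[N:4]=[N:7][C@@H:8]([N:9]=[N:1]1)[CH2:5][CH2:10]2`. The two reactions shown share their class: either one, taken from left to right as drawn, is a Diels-Alder reaction of an azine with an alkene or allene.

The single change between the two reactions lies at C10: the methylcarbamoyl member has a methylcarbamoyl group on that carbon, the hydrogen member a hydrogen atom. On the left-hand side of each reaction stand two molecules. One is common to both members: a six-membered ring of C3, N4, N7, C8, N9 and N1, with a methyl group on C3 and a hydrogen atom on C8. The other is an alkene with its double bond between C10 and C5. On the right-hand side stands one bicyclic molecule, in which C3 and C8 are the bridgeheads, linked by three bridges of two atoms each: N4-N7, N1-N9 and C10-C5. Two bonds are new on that side: C3-C10 and C8-C5. C10-C5 drops to a single bond. N1-N9 and N4-N7 each rise to a double bond. C3-N1, C3-N4, N9-C8 and N7-C8 each drop to a single bond. As drawn, no pair of bonded atoms comes apart. The methylcarbamoyl group is attached through its carbonyl carbon directly to C10 on both sides, and so stands on an atom whose bonds change; on the right-hand side, C10 carries the new bond to C3.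

Reaction energies are ranked with their signs, the more negative being the lower, and not ranked at 1.0 kcal/mol or less apart; the same structures, those optimised in the gas phase, are used in both media; either member's reaction energy is a difference between the separate, relaxed molecules of the two sides: right-hand side less left-hand side; the level B3LYP-D3(BJ)/def2-SVP and electronic energy are common to the four reaction energies. In the gas phase, -22.9 kcal/mol is computed as the reaction energy of the methylcarbamoyl member, -24.9 kcal/mol as that of the hydrogen member, so that the hydrogen member lies 2.0 kcal/mol lower. The methylcarbamoyl member's reaction energy in a conductor-like polarizable continuum model of acetonitrile amounts to -19.3 kcal/mol, the hydrogen member's to -24.8 kcal/mol, so that the hydrogen member lies 5.5 kcal/mol lower. Subtracting the methylcarbamoyl member's reaction energy from the hydrogen member's gives the energy of a formal exchange: the hydrogen member's reaction forwards, the methylcarbamoyl member's backwards. On going from the gas phase to the conductor-like model of acetonitrile the reaction energy of the methylcarbamoyl member shifts by +3.6 kcal/mol, the one of the hydrogen member by +0.1 kcal/mol: the difference goes from -2.0 kcal/mol to -5.5 kcal/mol, a change of 3.5 kcal/mol. Within the class (319 counted pairs from 277 reactions), 0.7 kcal/mol is the median size of a difference's change, 1.5 kcal/mol that of a reaction energy's shift; in eight pairs out of ten the change is 1.3 kcal/mol or less; of 233 pairs with a lower member in the gas phase, that member is still the lower in the conductor-like model of acetonitrile in 207, the other one in none, and the call is too close in 26; this pair was itself counted for the class. For a pair of the class that was not counted, carry the difference in the gas phase over unchanged; eight times out of ten the difference in the conductor-like model of acetonitrile lies within 1.3 kcal/mol of that; in 207 of the 233 ranked pairs the lower member stays the same; for a single reaction energy the median shift is 1.5 kcal/mol: at least twice a difference's 0.7 kcal/mol; what is measured is the change of medium, not the error of the continuum model. For this pair the rule is off by 3.5 kcal/mol, a miss outside the 1.3 kcal/mol that covers eight pairs in ten; the ranking is the same both times: the hydrogen member lies lower in the gas phase and in the conductor-like model of acetonitrile.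

How often such an estimate holds was counted on some computed cases of the class; for further cases it may hold less often.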